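The first thought on seeing these two structures would be of the meta-chlorophenyl group and what it would give up. The step as drawn is `C/[CH:7]=[CH:2]/[CH2:6][CH2:8]/[CH:1]=[CH:4]/c1cccc(Cl)c1>>C[C@H:7]([CH:2]=[CH2:6])[C@H:4](c1cccc(Cl)c1)[CH:1]=[CH2:8]`. As drawn, from left to right, this step is a Cope rearrangement. The reactant is an open chain with double bonds at C7-C2 and C1-C4, and the methylene carbons C6 and C8 link them through a single bond. C7 carries a methyl group, and C4 carries the meta-chlorophenyl group. C6-C8 breaks and C7-C4 forms. C2-C6 and C8-C1 rise to a double bond, and C7-C2 and C1-C4 drop to a single bond. In the product C7 and C4 are neighbours, and each of them bears one vinyl group beside its original substituent.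

The forecaster reasoned that the aryl group would be conjugated with C1-C4 in the reactant and would lose that conjugation in the product. It reasoned that the product would then be somewhat less stabilized than the reactant, and it expected that loss to nudge the barrier upward. The forecaster thought that a methyl and an aryl group on adjacent termini would raise the barrier relative to the unsubstituted parent. It reasoned that the aryl group could stabilize partial radical or charge character at C4, and it judged that this would partly offset the rise. The forecaster concluded that the barrier would land somewhat above that of a simple acyclic diene of this kind. For the geometry it pictured a fairly synchronous transition state. The forecaster expected C7-C4 to be the longer of the two changing bonds at that point, with both substituents on C7-C4 and none on C6-C8. It reasoned that the product would be slightly less stable and that the forming bond would be longer than the breaking one. From these two points the forecaster concluded that the transition state would be central, roughly midway along the path.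

How high is the step? Energies are given in electronic energy at ωB97M-V/def2-TZVP//B3LYP-D3(BJ)/def2-SVP in the gas phase and a barrier is counted from the minimum at the reactant end of the path, unless something else is named. The climb in the calculation comes out as a 38.9 kcal/mol barrier in electronic energy above the minimum at the reactant end of the path at ωB97M-V/def2-TZVP//B3LYP-D3(BJ)/def2-SVP in the gas phase. The blind forecast of 33.0 kcal/mol for the barrier in electronic energy above the minimum at the reactant end of the path at ωB97M-V/def2-TZVP//B3LYP-D3(BJ)/def2-SVP in the gas phase proved 5.9 kcal/mol too low. For the step as a whole the calculation has a 4.8 kcal/mol reaction energy in electronic energy between the minima at the two ends of the path at ωB97M-V/def2-TZVP//B3LYP-D3(BJ)/def2-SVP in the gas phase.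

The geometry comes next, and the bond that breaks is the place to begin. That bond starts as C6-C8 at 1.55 Å at the reactant end of the path. The optimised saddle point has C6-C8 at 2.25 Å at the transition state. The forecast of 2.00 Å for C6-C8 proved 0.25 Å too short. The bond that forms lies at C7-C4 at 2.16 Å. The forecast of 2.25 Å for C7-C4 proved 0.09 Å too long, which counts as a hit. The product structure has C7-C4 at 1.56 Å at the product end of the path. C7-C4 at the transition state, 2.16 Å, is shorter than C6-C8, 2.25 Å. The forecast that C7-C4 would be the longer of the two does not hold.

The charges are IAO charges and the bond orders are of Wiberg's kind, in the IAO basis, at B3LYP-D3(BJ)/def2-SVP. The carbons of the breaking bond start as C6 with a charge of -0.23 e at the reactant end of the path and C8 with a charge of -0.23 e. At the saddle point the same carbons appear as C6 with a charge of -0.26 e at the transition state and C8 with a charge of -0.26 e. The carbons of the new bond start as C7 with a charge of -0.12 e at the reactant end of the path and C4 with a charge of -0.14 e. At the saddle point they appear as C7 with a charge of -0.09 e at the transition state and C4 with a charge of -0.13 e.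

The bond that forms carries a bond order of 0.43 for C7-C4, and the bond that breaks carries a bond order of 0.35 for C6-C8. Beside these two stand a bond order of 1.53 for C2-C6 and a bond order of 1.55 for C8-C1. Then come a bond order of 1.38 for C7-C2 and a bond order of 1.34 for C1-C4. How far have the two bonds come? C7-C4 has covered 45% of the way to its product bond order, and C6-C8 has covered 65% of the way to its product bond order. The two forming and breaking bonds have made 55% of their change in bond order on average. The path has a single stage. The blind forecast that the transition state would be central holds: this is a central transition state.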